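`C1COC([C:6]#[N+:5][S-:8])O1.C1C[C:3](=[O:4])C1`

I start with what the drawing gives me. One partner is a nitrile sulfide: C6 is triple-bonded to N5, N5 carries the formal positive charge, and S8 on N5 carries the formal negative charge. C6 also bears a dioxolane ring, attached through the carbon between its two oxygens. That ring has five atoms. The other partner is a ketone: C3 is its carbonyl carbon, double-bonded to O4. Its carbon ring has four atoms.

I write the step down: `C1COC([C:6]#[N+:5][S-:8])O1.C1C[C:3](=[O:4])C1>>C1C[C:3]2(C1)[S:8][N:5]=[C:6](C1OCCO1)[O:4]2`.

As drawn, from left to right, this step is a 1,3-dipolar cycloaddition of a nitrile sulfide to a carbonyl group.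

Two bonds form, C6-O4 and S8-C3. O4-C3 drops to a single bond. In the product, C6-N5 is drawn double. The product holds a new ring of five atoms.

Now my questions. How high is the saddle point between these ends? Which kind of energy am I quoting? From which zero do I count?

Unless the sentence names something else, read every energy as electronic energy at ωB97M-V/def2-TZVP on geometries from B3LYP-D3(BJ)/def2-SVP in the gas phase and every barrier as measured from the separated molecules.

I begin with the bare electronic energy, where the calculation has a barrier of 5.0 kcal/mol above the separated molecules, in electronic energy at ωB97M-V/def2-TZVP//B3LYP-D3(BJ)/def2-SVP in the gas phase.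

Next I bring in the vibrations, and I note a barrier of 6.5 kcal/mol above the separated molecules, in electronic energy with zero-point energy at ωB97M-V/def2-TZVP//B3LYP-D3(BJ)/def2-SVP in the gas phase.

For enthalpy I write a barrier of 5.8 kcal/mol above the separated molecules, in enthalpy at ωB97M-V/def2-TZVP//B3LYP-D3(BJ)/def2-SVP in the gas phase.

Now free energy, where the computed saddle point stands at a barrier of 20.7 kcal/mol above the separated molecules, in free energy (harmonic, 1 atm) at ωB97M-V/def2-TZVP//B3LYP-D3(BJ)/def2-SVP in the gas phase.

I turn to the low modes and take a barrier of 20.3 kcal/mol above the separated molecules, in free energy (low modes after Grimme, 1 atm) at ωB97M-V/def2-TZVP//B3LYP-D3(BJ)/def2-SVP in the gas phase.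

One setting remains. The standard state of a free energy for a dissolved molecule is the reference concentration at which that molecule is counted, given on the molar scale.

On that footing I note a barrier of 18.8 kcal/mol above the separated molecules, in free energy (harmonic, 1 M) at ωB97M-V/def2-TZVP//B3LYP-D3(BJ)/def2-SVP in the gas phase.

The low-mode treatment on the same footing gives a barrier of 18.4 kcal/mol above the separated molecules, in free energy (low modes after Grimme, 1 M) at ωB97M-V/def2-TZVP//B3LYP-D3(BJ)/def2-SVP in the gas phase.

Now the zero. Until here I counted from the separated molecules. The two partners also form a complex, and that minimum sits at the reactant end of the path.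

From that complex I read a barrier of 15.3 kcal/mol above the complex of the two partners, in electronic energy at ωB97M-V/def2-TZVP//B3LYP-D3(BJ)/def2-SVP in the gas phase.

In free energy I read a barrier of 19.2 kcal/mol above the complex of the two partners, in free energy (harmonic, 1 atm) at ωB97M-V/def2-TZVP//B3LYP-D3(BJ)/def2-SVP in the gas phase.

I move on to the level used for the geometries, and I compare the two zeros there.

Counted from the complex of the two partners the barrier in electronic energy at B3LYP-D3(BJ)/def2-SVP in the gas phase is 13.0 kcal/mol higher than counted from the separated molecules. The depth of the complex is no sharp number here: in a double-zeta basis close partners borrow each other's basis functions, and that lowers both the complex and the transition state by a few kcal/mol against the separated molecules.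

Now I go to the far end of the path.

The step has a reaction energy that comes to -21.1 kcal/mol between the minima at the two ends of the path, in electronic energy at B3LYP-D3(BJ)/def2-SVP in the gas phase.

The calculation also gives a reaction energy that comes to -30.5 kcal/mol between the minima at the two ends of the path, in electronic energy at ωB97M-V/def2-TZVP//B3LYP-D3(BJ)/def2-SVP in the gas phase.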